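Bonds to make and break in `C[C@H:8]1[C:6](=O)[CH:4]=[C:5]1CC#N>>C/[CH:8]=[C:5](/CC#N)[CH:4]=[C:6]=O`: C6-C8 has to break, and no pair of atoms unjoined on the left has to be newly bonded. As drawn, from left to right, this step is an electrocyclic ring opening of a cyclobutenone to a vinylketene. Notes on the left side: a four-membered ring of C4, C5, C6 and C8. C6 is the ring carbonyl carbon, bonded to C4 and C8. C4 carries one hydrogen and is double-bonded to C5. C5 carries the cyanomethyl group and is joined to C8. C8 is the stereocentre, with a methyl group and one hydrogen. On the right the chain is open: C4-C5 drops to a single bond, C6-C4 rises to a double bond, and C5-C8 rises to a double bond. C6 ends up as the central ketene carbon, double-bonded to oxygen and C4. Across C5-C8 the methyl group stands trans to the cyanomethyl group as drawn. The barriers told here are electronic energies, all at B3LYP-D3(BJ)/def2-SVP; a solvent model enters by single points alone, on the geometries optimised in the gas phase; as its zero a barrier has the reactant at its lowest located minimum. This step's barrier stands at 28.7 kcal/mol in the gas phase and at 30.9 kcal/mol in a conductor-like polarizable continuum model of acetonitrile; the shift with the change of medium is +2.2 kcal/mol. Taking the 919 counted steps of the class together, the median shift of the barrier is +1.4 kcal/mol; eight of ten lie between +0.4 kcal/mol and +2.1 kcal/mol; this step belongs to those counted and lies above that span. Turning to a further step of this class, its barrier in the gas phase plus 1.4 kcal/mol stands for the one in the conductor-like model of acetonitrile, in most cases within 1.0 kcal/mol (so far does the span reach from its median); the margin is on the shift alone, not on how true the continuum model is; with 1.0 kcal/mol of margin on 1.4 kcal/mol, eight cases of ten share the sign of the shift, while its size runs from +0.4 kcal/mol to +2.1 kcal/mol. Carried out on this step, the rule gives 28.7 kcal/mol plus 1.4 kcal/mol, that is 30.1 kcal/mol, while the conductor-like model of acetonitrile gives 30.9 kcal/mol, a distance of 0.8 kcal/mol, inside the margin; without the 1.4 kcal/mol of the rule the gap is 2.2 kcal/mol; a step past the span's end nearer the median may still be inside the margin, which goes by the longer side.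

How often such an estimate holds was counted on some computed cases of the class; for further cases it may hold less often.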